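`O=[N+]([O-])c1cccc([C:9]([CH:1]=[C:8]=[O:4])=[O:7])c1.C[C:10]#[CH:2]`

Two bonds have to be made, O7-C2 and C8-C10, in `O=[N+]([O-])c1cccc([C:9]([CH:1]=[C:8]=[O:4])=[O:7])c1.C[C:10]#[CH:2]>>C[c:10]1[c:8](=[O:4])[cH:1][c:9](-c2cccc([N+](=O)[O-])c2)[o:7][cH:2]1`. As drawn, from left to right, this step is a [4+2] cycloaddition of an alpha-oxoketene with an alkyne to a 4H-pyran-4-one. The two reactants are the alpha-oxoketene `[O:4]=[C:8]=[CH:1][C:9](=[O:7])c1cccc([N+](=O)[O-])c1` and the alkyne `[CH:2]#[C:10]C`, and every atom of both ends up in the product `C[c:10]1[cH:2][o:7][c:9](-c2cccc([N+](=O)[O-])c2)[cH:1][c:8]1=[O:4]`. In the alpha-oxoketene, C8 is the ketene carbon: it bears O4 and is double-bonded to C1. C1 carries one hydrogen and links C8 to C9, the carbon of the ketone group, whose oxygen is O7. C9 also bears the aryl ring, and that ring carries a nitro group meta to the ring carbon attached to C9. The chain O7, C9, C1, C8 is the four-atom part of the cycloaddition, and its two ends, O7 and C8, take up the new bonds. The alkyne supplies the two-atom part: C10 bears the methyl group and C2 bears the terminal hydrogen.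

As drawn, the ends pair up in one sense: O7 bonds to the hydrogen-bearing C2, and C8 bonds to the methyl-bearing C10. The product has a six-membered ring with one ring oxygen. Read round that ring, the atoms run O7, C2, C10, C8, C1, C9 and back to O7. Besides the two new bonds, several drawn bond orders change. O7-C9 drops to a single bond, and O7 becomes the ring oxygen, bonded to C9 and C2. C1-C8 drops to a single bond, while C9-C1 rises to a double bond. C2-C10 goes from the triple bond of the alkyne to a double bond of the ring. C8 bears O4 on both sides of the arrow, and in the product it is the ring carbonyl carbon. There the methyl group on C10 stands next to C8, the hydrogen on C2 stands between O7 and C10, the hydrogen on C1 stands between C8 and C9, and the aryl ring on C9 stands next to O7.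

Energies are electronic, at B3LYP-D3(BJ)/def2-SVP in the gas phase, counted from the complex of the two partners; how far a bond has come means the share made of its change in Wiberg bond order between the path's two ends. The barrier comes to 21.0 kcal/mol, the reaction energy to -57.0 kcal/mol. The saddle point in numbers: O7-C2 2.19 Å (bond order 0.19) and C8-C10 2.08 Å (bond order 0.34). At the saddle point the two forming bonds have come 25% of their way on the mean; its class, 102 steps computed alike, has a median of 24%, with eight of ten from 15% to 27%: this step lies inside that span. Halved at the median of their reaction energies, -58.8 kcal/mol, these steps show a median of 21% at the saddle points of the more downhill half and of 26% in the other half: in this class the bonds have come less far at the saddle points of the more downhill steps; this step is of the less downhill half. Three classes computed alike, in the order of their median reaction energies, each with that median and with the median of how far the bonds have come at its saddle points: this step's class, 102 steps: -58.8 kcal/mol, 24%; a [2+2] cycloaddition of two ketenes to a cyclobutane-1,3-dione, 68 steps: -27.8 kcal/mol, 39%; a [2+2] cycloreversion of a beta-lactam to an alkene and an isocyanate, 35 steps: +13.6 kcal/mol, 66%. Of every 100 steps of this step's class 0 have the bond in O7-C2's place further along at the saddle point, 81 the one in C8-C10's place, and in 19 the two are level or no call can be made; in this step C8-C10 is the further along. In this step's class the bonds have come within 9 points of the class's median in eight of ten or more of the steps: so much to allow for on a next step of the class; less far the more downhill that next step is.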